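Let us begin at the reactant end of the path, with every bond still as it is drawn. You have `C=C[N:3](N)[CH:5](N)[C-:7]=[NH2+:1]` in front of you. Look at N3: it carries a vinyl group, an amino group and the carbon C5. C5 bears a hydrogen and an amino group of its own, and its other neighbour is C7. C7 carries a formal negative charge and is drawn with a double bond to N1, which holds the formal positive charge.

Now look at the product, `C=C[N:3](N)/[C:7]([NH2:1])=[CH:5]\N`. Where is N3 attached now? To C7. So N3 has moved from one carbon to its neighbour. N3-C5 breaks, and N3-C7 forms. As drawn, C7-N1 drops to a single bond, and C7-C5 rises to a double bond. Both formal charges are gone in the product. The whole reaction is `C=C[N:3](N)[CH:5](N)[C-:7]=[NH2+:1]>>C=C[N:3](N)/[C:7]([NH2:1])=[CH:5]\N`.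

How many atoms take part in the shift itself? Three: N3, C5 and C7, and at the transition state they form a ring of three atoms.

That leaves you with questions that the drawing cannot answer. Where on the way does the transition state lie? How high is it? How do N3-C7 and N3-C5 stand at different places on the way? And does the path have one stage or several?

Two conventions come before any value. For the bonds, the bond orders are of Wiberg's kind, in the IAO basis and the charges are IAO charges. For the energies, the level is B3LYP-D3(BJ)/def2-SVP in the gas phase and the energies are given in electronic energy, unless something else is named; a barrier is counted from the minimum at the reactant end of the path.

Start the walk with your eye on the triangle, on the distance from N3 to each of the two carbons. The calculation finds that at 24% of the stretch of the path in which the bonds change the electronic energy at B3LYP-D3(BJ)/def2-SVP in the gas phase is 13.5 kcal/mol above the minimum at the reactant end of the path, with N3-C7 at 1.95 Å (bond order 0.26), N3-C5 at 1.55 Å (0.79).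

Next, ask of each of the two bonds where its own change is at the midpoint. According to the calculation, N3-C7 reaches half of its change at 45% of the stretch of the path in which the bonds change, and N3-C5 reaches half of its change at 58% of that stretch.

Then the top. Where is it? The calculation places it clearly: the transition state comes at 66% of that stretch. What does that say about its character? In the calculation, judged by how far the bond changes have come, the transition state is late. And how high is it? The calculation gives a barrier of 26.7 kcal/mol in electronic energy above the minimum at the reactant end of the path at B3LYP-D3(BJ)/def2-SVP in the gas phase. With the energy taken again on the same geometries, it gives a barrier of 29.1 kcal/mol in electronic energy above the minimum at the reactant end of the path at ωB97M-V/def2-TZVP//B3LYP-D3(BJ)/def2-SVP in the gas phase.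

Is there a resting place anywhere on the way? By the calculation, the path runs in one stage.

Now go on beyond the top, toward the product end, and look at the triangle once again: how does N3 stand to C7, and what is left between N3 and C5? The calculation finds that at 98% of the stretch of the path in which the bonds change the electronic energy at B3LYP-D3(BJ)/def2-SVP in the gas phase is 11.5 kcal/mol above the minimum at the reactant end of the path, with N3-C7 at 1.49 Å (bond order 0.90), N3-C5 at 2.21 Å (0.05).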